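I start with the drawn structure, `Cl[C:3]([CH2:6][O:2][CH:1]=[CH2:9])=[CH2:4]`. O2 links the vinyl carbon C1 to the methylene C6. C3 carries the chlorine and sits between C6 and the methylene end C4. C9 is the free end of the vinyl group. The product is `Cl[C:3](=[CH2:6])[CH2:4][CH2:9][CH:1]=[O:2]`. So C9-C4 forms and O2-C6 breaks. C1-O2 rises to a double bond, and so does C6-C3. C9-C1 drops to a single bond, and so does C3-C4. Six atoms make the ring of the transition state, and its shape is a boat.

What would one expect from the structures alone? The forecaster reasoned that trading a carbon-carbon double bond and a carbon-oxygen single bond for a carbonyl and a carbon-carbon single bond should release energy, and that the chlorine should change this hardly at all, since it sits on an alkene carbon on both sides. For the barrier it started from what it thought a chair path should cost, expected the boat to lie above that, and expected the chlorine on C3 to take a trifle off.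

Now I need an energy, and a convention for it: counted from the reactant at its lowest located minimum, in electronic energy, in the gas phase, at M06-2X/def2-TZVP on geometries from B3LYP-D3(BJ)/def2-SVP: so every barrier here is meant unless something else is named. At this level the saddle point has a barrier of 37.9 kcal/mol. On the barrier, the forecast of 36.0 kcal/mol for the barrier came out 1.9 kcal/mol too low, which counts as a hit. On the energy of reaction, the blind forecast of -19.0 kcal/mol for the reaction energy between the separate, relaxed molecules of the two sides at M06-2X/def2-TZVP came out 2.9 kcal/mol too low.

Next I change the kind of energy. Zero-point energy is the vibrational energy left at absolute zero, and going from electronic energy to electronic energy with zero-point energy lowers the barrier by 1.5 kcal/mol. Enthalpy adds the thermal energy, and going from electronic energy to enthalpy lowers the barrier by 1.9 kcal/mol. Free energy brings in the entropy term, and going from electronic energy to free energy (harmonic, 1 atm) moves the barrier by 0.6 kcal/mol, which counts as about the same. Then I blend each vibration's entropy between a harmonic oscillator and a free rotor, with the rotor's share growing as the vibration softens. That gives a barrier of 37.1 kcal/mol in free energy (low modes after Grimme, 1 atm) above the reactant at its lowest located minimum at M06-2X/def2-TZVP//B3LYP-D3(BJ)/def2-SVP in the gas phase.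

The zero can move too. The same saddle point stands at a barrier of 36.4 kcal/mol in electronic energy above the minimum at the reactant end of the path at M06-2X/def2-TZVP//B3LYP-D3(BJ)/def2-SVP in the gas phase.

Then the level of theory: on this one geometry the barrier in electronic energy above the reactant at its lowest located minimum comes to 31.8 kcal/mol at B3LYP-D3(BJ)/def2-SVP, 30.2 kcal/mol at B3LYP-D3(BJ)/def2-TZVP, 39.6 kcal/mol at M06-2X/def2-SVP and 37.9 kcal/mol at M06-2X/def2-TZVP. Last the medium: going from the gas phase to a conductor-like polarizable continuum model of acetonitrile at B3LYP-D3(BJ)/def2-SVP lowers the barrier by 1.9 kcal/mol.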